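Around the six-membered ring of `O=[S@:3]1[CH2:8][C:4](c2ccoc2)=[CH:6][CH2:9][O:5]1`, S3 carries an exocyclic oxygen and is bonded to the methylene carbon C8 and to the ring oxygen O5, and O5 is bonded in turn to the methylene carbon C9. The furyl group stands on C4, next to C8, and C4 is joined by the ring double bond to C6, which links to C9. The endo path is drawn as `O=[S@:3]1[CH2:8][C:4](c2ccoc2)=[CH:6][CH2:9][O:5]1>>O=[S:3]=[O:5].c1cc([C:4](=[CH2:8])[CH:6]=[CH2:9])co1`. C8-S3 and C9-O5 break in the same step, and sulfur dioxide leaves the ring carbons behind as a diene. C8-C4 rises to a double bond, C6-C9 rises to a double bond, C4-C6 drops to a single bond and O5-S3 rises to a double bond. The exo path is drawn from `O=[S@@:3]1[CH2:8][C:4](c2ccoc2)=[CH:6][CH2:9][O:5]1`, the same ring with the opposite handedness at S3, and breaks the same two bonds. The two drawn reactants are mirror images, and either enantiomer can take either path. On each path the reacting atoms form a ring of six atoms at the transition state.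

The forecaster pictured the endo transition state with the oxygen on S3 lying over the emerging diene. That arrangement should gain from a favourable contact between the polarised sulfur-oxygen bond and the pi density of the diene. The forecaster reasoned that the exo arrangement would leave the sulfur lone pair over the diene, which would be less stabilising. The forecaster judged that the furyl group on C4 would be too remote from sulfur to tell the two orientations apart. The forecaster expected that the endo path would have the lower barrier, and it guessed a size for the gap.

The level is ωB97M-V/def2-TZVP//B3LYP-D3(BJ)/def2-SVP in the gas phase and the energies are given in electronic energy, unless something else is named; a barrier is counted from the reactant at its lowest located minimum. On the order of the barriers, the blind forecast that the endo path would have the lower barrier holds: the barrier in electronic energy above the reactant at its lowest located minimum at ωB97M-V/def2-TZVP//B3LYP-D3(BJ)/def2-SVP in the gas phase on the endo path, 23.8 kcal/mol, is lower than that on the exo path, 25.5 kcal/mol. The blind forecast of 2.0 kcal/mol for the gap by which the endo path would lie below the other, both barriers taken in electronic energy above the reactant at its lowest located minimum at ωB97M-V/def2-TZVP//B3LYP-D3(BJ)/def2-SVP in the gas phase, came out 0.3 kcal/mol too large, which counts as a hit. In the calculation, the barrier in electronic energy above the reactant at its lowest located minimum at ωB97M-V/def2-TZVP//B3LYP-D3(BJ)/def2-SVP in the gas phase of the endo path lies 1.7 kcal/mol below that of the exo path, and the endo path is favoured over the exo path, of the paths computed. A further pair of barriers comes with the geometries themselves: the barrier in electronic energy above the reactant at its lowest located minimum at B3LYP-D3(BJ)/def2-SVP in the gas phase on the exo path, 21.0 kcal/mol, and that on the endo path, 20.3 kcal/mol, are about the same. Each path ends at sulfur dioxide, `O=S=O`, and the diene `[CH2:9]=[CH:6][C:4](=[CH2:8])c1ccoc1`, with the furyl group on C4. For these end points, the reaction energy in electronic energy between the separate, relaxed molecules of the two sides at ωB97M-V/def2-TZVP//B3LYP-D3(BJ)/def2-SVP in the gas phase on the exo path, 10.6 kcal/mol, and that on the endo path, 10.6 kcal/mol, are about the same.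

Attention now turns to the saddle points. By bond order is meant the Wiberg bond order in the IAO basis, at B3LYP-D3(BJ)/def2-SVP. The transition state is central in both paths, and the two paths are about the same in the C9-O5 distance, the share of its change in bond order that C8-S3 has made and the share of its change in bond order that C9-O5 has made, all at the transition state. The carbon-sulfur distance remains to be compared. The endo saddle point shows lengths of 2.17 Å for C8-S3 and 2.01 Å for C9-O5 at the endo transition state. The optimised exo structure has lengths of 2.25 Å for C8-S3 and 1.99 Å for C9-O5 at the exo transition state. Placed next to each other, C8-S3 at the endo transition state, 2.17 Å, is shorter than that bond at the exo transition state, 2.25 Å. Does the C8-S3 distance at the transition state go along with the barrier?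

In this pair the lower barrier in electronic energy above the reactant at its lowest located minimum at ωB97M-V/def2-TZVP//B3LYP-D3(BJ)/def2-SVP in the gas phase goes with the shorter C8-S3 distance at the transition state.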